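`C1OC[C@@H:4]2[C@H]1[NH:9]2`

Which bonds have to be made and broken among N9, C4 and H4 in `C1OC[C@@H:4]2[C@H]1[NH:9]2>>C1OC[C-:4]2[C@H]1[NH2+:9]2`? Sorted by what happens to the bonds, this step stands with steps that start from one molecule, from two public data sets, recomputed alike, in which likewise a hydrogen-nitrogen bond forms and a carbon-hydrogen bond breaks. The class takes in which changing bonds share an atom and leaves out all else in a structure; in size the members go up to 9 non-hydrogen atoms.

Now read the left side with me. You have one molecule built from two fused rings: a five-membered ring holding one oxygen atom shares a carbon-carbon edge with a three-membered ring holding one nitrogen atom. Where is C4? It is one of the two carbons on that shared edge, and it bears H4. Walk round the oxygen-bearing ring from C4 and you pass a methylene group, the oxygen, a second methylene group, and then you reach the other shared carbon. And N9? It stands at the tip of the three-membered ring, bonded to C4 and to the other shared carbon, and it carries one hydrogen of its own. Which atoms does H4 connect in this step? N9-H4 forms and C4-H4 breaks, and the hydrogen passes between two atoms that are already bonded to each other. What is new on the right side? N9 now bears two hydrogens and a formal positive charge, while C4 has lost its hydrogen and bears a formal negative charge.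

The geometries come from B3LYP-D3(BJ)/def2-SVP; the barriers, electronic energies in the gas phase, count from the minimum at the reactant end of the path. At M06-2X/def2-TZVP this step's barrier is 64.9 kcal/mol, at ωB97M-V/def2-TZVP 62.5 kcal/mol: a move by -2.4 kcal/mol. The 223 steps of its class computed alike show -1.2 kcal/mol in the median for that change, eight of ten between -2.5 kcal/mol and 0.0 kcal/mol: this step lies inside that span. A median move of -1.2 kcal/mol is less than the scatter around it: the allowance counts for more than the median; what carries over to a next step computed alike is the barrier at M06-2X/def2-TZVP plus the class's median, with an allowance of 1.3 kcal/mol, as an estimate of the barrier at ωB97M-V/def2-TZVP: in the class itself that held for eight of ten or more of the steps. If nothing is added, this step's barrier at M06-2X/def2-TZVP is 2.4 kcal/mol off the one at ωB97M-V/def2-TZVP; the sum with the median, 63.7 kcal/mol, is 1.2 kcal/mol off, within the allowance. This step belongs to the 223 steps counted.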